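Which bonds change in the step below, and what is its barrier at two levels of theory? In `C[c:7]1[n:5][n:6][n:3](-c2ccc(-c3ccoc3)cc2)[n:4]1>>C[C:7]#[N+:4][N-:3]c1ccc(-c2ccoc2)cc1.[N:5]#[N:6]`, a methyl group sits on C7 and an aryl group sits on N3, while N4, N5 and N6 carry no substituent. As drawn, from left to right, this step is a loss of dinitrogen from a 2,5-disubstituted tetrazole to a nitrile imine.

The reactant is a five-membered ring of one carbon and four nitrogen atoms, linked in the order C7, N5, N6, N3, N4 and back to C7. The aryl group on N3 is a benzene ring that carries a furan ring on the carbon para to N3. The furan ring is attached through a beta carbon and carries no other substituent.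

Two ring bonds break in this step: C7-N5 and N3-N6. These two bonds flank N6-N5, so N5 and N6 leave the ring as one unit. C7 keeps N4 as its ring neighbour, and N3 keeps N4 as well, so the three remaining ring atoms stay linked as an open chain with N4 in its middle. The bonds within the methyl group, the benzene ring and the furan ring are drawn the same on both sides of the reaction.

The products are dinitrogen, `[N:5]#[N:6]`, with a triple bond between N5 and N6, and the open-chain `C[C:7]#[N+:4][N-:3]c1ccc(-c2ccoc2)cc1`. In this chain C7 bears the methyl group and a triple bond to N4, N4 bears a formal positive charge, and N3 bears the aryl group and a formal negative charge.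

Electronic energies in the gas phase, barriers from the minimum at the reactant end of the path; both levels on geometries from B3LYP-D3(BJ)/def2-SVP. Between B3LYP-D3(BJ)/def2-SVP and ωB97M-V/def2-TZVP this step's barrier moves by +7.8 kcal/mol: from 39.1 kcal/mol to 46.9 kcal/mol. That move has a median of +7.5 kcal/mol in its class (40 steps computed alike) and runs from +7.2 kcal/mol to +7.8 kcal/mol in eight of ten: this step lies at the upper edge of that span. A next step of this class computed alike: its barrier at B3LYP-D3(BJ)/def2-SVP plus the class's median, give or take 0.3 kcal/mol, is what to expect at ωB97M-V/def2-TZVP: it held in eight of ten or more of these steps. For this step too the sum came within the allowance: 46.6 kcal/mol, 0.3 kcal/mol from its barrier at ωB97M-V/def2-TZVP.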